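How high is the barrier that carries this substituted cyclohexane out of its chair? The case is the following molecule: `c1cccc[c:2]1[C@@:7]1([CH2:9][CH2:5][C@H:3]([CH2:6][CH2:4]1)[O:8]Cc1ccccc1)[CH2:1]N`. The motion is a cyclohexane ring leaving its chair. The ring runs C7-C4-C6-C3-C5-C9, and a bond from C9 back to C7 closes it. Both energies and geometries were computed with OrbMol v2, a neural network potential. C7 bears a phenyl ring attached through C2 and an aminomethyl arm attached through C1. C3, opposite it in the ring, bears a hydrogen and a benzyloxy group attached through O8. The ring methylenes C4, C6, C5 and C9 carry hydrogens alone. The drawing leaves several matters open. How do these groups stand on the ring? Which of the chairs lies lower? What form does the ring reach on leaving the chair, and does it travel on to the other chair? C1 on C7 is equatorial, C2 on C7 is axial and O8 on C3 is axial in the starting chair. The two minima are a chair and a twist-boat. At the transition state the ring's puckering amplitude comes to 0.57 Å; it is 0.58 Å in the chair and 0.79 Å in the twist-boat. The zero is the starting form, with gas-phase electronic energy. The path from the chair crosses a saddle point 12.0 kcal/mol above the start. The path was followed from a single starting conformer. Counted from the start, the final form is 5.9 kcal/mol higher, and the profile gives 6.1 kcal/mol for the reverse step. The potential approximates ωB97M-V in def2-TZVPD. Whether this chair is the lower of the two was not computed. The step ends before the opposite chair, which was not computed.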